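Which bonds have to be made and which broken is read from the reaction as drawn: `COc1ccc(-c2ccc[c:9]([N:1]=[N+:7]=[N-:8])[n:4]2)cc1>>COc1ccc(-c2ccc[c:9]3[n:1][n:7][n:8][n:4]23)cc1`. As drawn, from left to right, this step is an azide-tetrazole ring closure.

One bond has to be made, N4-N8. No pair of bonded atoms comes apart between the two sides, so nothing has to be broken outright. The reactant is a pyridine with two substituents. Its ring nitrogen is N4, and the ring carbon beside it, C9, carries the azide group through N1. The azide chain runs from N1 through N7 to N8. N1 is joined to C9 and to N7, N7 bears a positive formal charge, and N8, at the open end of the chain, bears a negative one. The molecule as a whole is neutral. N8 and N4 are unbonded in the reactant, and along the chain and the ring three atoms stand between them: N7, N1 and C9. Joining the two ends of that path closes a ring.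

The product has a five-membered ring fused to a six-membered one. The members of the new ring are C9, N1, N7, N8 and N4: one carbon and four nitrogens. C9 and N4 belong to both rings. N4 has two bonded neighbours in the reactant and three in the product: C9, N8 and the carbon that bears the aryl group. The product is drawn with no formal charges. C9-N1 is drawn as a single bond in the reactant and N7-N8 as a double bond; in the product both are members of the ring that N4-N8 closes.

As for what the step bears at its reacting atoms, C9 carries N1 and no hydrogen, and N7 and N8 carry no substituent. The second substituent of the pyridine is a para-methoxyphenyl group. It stands on the other ring carbon bonded to N4, which places it next to a reacting atom. The methoxy group stands para to the link between the two rings. The three remaining pyridine carbons each carry a hydrogen, and one of them is bonded to C9. The aryl group and these three carbons are drawn alike on both sides of the reaction.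

Counted from the minimum at the reactant end of the path, the energies are electronic, at B3LYP-D3(BJ)/def2-SVP in the gas phase; how far a bond has come is measured by the share made of its change in Wiberg bond order from end to end of the path. The step has a barrier of 20.3 kcal/mol and a reaction energy of +2.4 kcal/mol. The saddle point in numbers: N4-N8 1.98 Å (bond order 0.46). At the saddle point the forming bond has come 38% of its way; its class, 382 steps computed alike, has a median of 36%, with eight of ten from 23% to 39%: this step lies at the upper edge of that span, within a point of its end. Up to a reaction energy of +0.9 kcal/mol, their median, these steps make up the half with the lower reaction energies, with saddle points at a median of 25%; the other half at 38%: in this class the bonds have come less far at the saddle points of the steps with the lower reaction energies; this step is of the half with the higher reaction energies. Beside two other classes computed alike, from the most downhill on, each with its median reaction energy and the median of how far the bonds have come at its saddle points: a 1,3-dipolar cycloaddition of an azide to an alkyne, 145 steps: -66.6 kcal/mol, 22%; a loss of carbon dioxide from a beta-lactone ([2+2] cycloreversion to an alkene), 142 steps: -14.7 kcal/mol, 59%; this step's class, 382 steps: +0.9 kcal/mol, 36%. Eight of ten or more of the steps of this step's class keep within 13 points of its median; allow for as much on a next step of the class; less far the lower that next step's reaction energy. This step's reaction energy is better taken from ωB97M-V/def2-TZVP, which on the same geometries gives -3.4 kcal/mol. In electronic energy the step is therefore downhill, not uphill. At ωB97M-V/def2-TZVP the median reaction energy for this step's class would be about -5 kcal/mol in place of +0.9 kcal/mol, so over half of the steps counted for it are downhill, not uphill.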